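The question is which bonds change in the step `COC(=O)Cc1cc[n:5][c:9]([N:6]=[N+:8]=[N-:4])c1>>COC(=O)Cc1cc[n:5]2[c:9](c1)[n:6][n:8][n:4]2` and how high its barrier stands.

The reacting atoms all lie at one corner of the pyridine ring. C9 is a ring carbon and carries the azido group through N6, the inner nitrogen of that group. N8 is the central nitrogen of the group, with a formal plus charge, and N4 is its terminal nitrogen, with a formal minus charge. Next to C9 in the ring stands N5, the ring nitrogen, which bears no substituent. The other neighbour of C9 is a ring carbon with a hydrogen on it. The one further substituent on the ring is a methylene group carrying a methyl ester, and it sits on the carbon opposite N5. None of its atoms is labelled, and its bonds are drawn alike on both sides of the arrow.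

Setting the two drawings side by side gives the changes. In the product N4 is bonded to N5, a connection absent from the reactant, so N5-N4 forms. The chain from C9 through N6 and N8 to N4 stays connected atom by atom, so the step breaks no bond. No hydrogen moves, and the product is drawn without formal charges. Reactant and product are isomers: one molecule goes in, one comes out, and the new connection closes a ring within it. The product has a five-membered ring of four nitrogens and one carbon, fused to the six-membered ring. N5 has two ring neighbours in the reactant and a third, N4, in the product. C9-N6, drawn as a single bond in the reactant, gains double-bond character. The drawings give the connections; the height of the barrier comes from the calculation.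

Each number in a solvent rests on single points at the gas-phase geometries, in electronic energy at B3LYP-D3(BJ)/def2-SVP, and is set against the gas phase; the barrier is counted from the minimum at the reactant end of the path; up to 0.5 kcal/mol counts as about the same. The calculation gives a barrier of 20.2 kcal/mol in the gas phase. In the conductor-like model acetonitrile lowers the barrier by 1.1 kcal/mol and toluene lowers it by 0.6 kcal/mol. In SMD acetonitrile lowers the barrier by 1.9 kcal/mol and toluene lowers it by 1.3 kcal/mol. Between the conductor-like model and SMD the barrier differs most for acetonitrile: by 0.8 kcal/mol, SMD's being the lower. The charges are IAO charges. The labelled atoms are the ring nitrogen N5, the ring carbon C9 and the three azido nitrogens N6, N8 and N4, and at them N5-N4 forms, C9-N6 gains double-bond character and N8-N4 loses double-bond character. Signs aside, the labelled atoms bear 0.35 e less charge at the transition state than at the reactant end of the path. In every 100 of the 7,221 steps computed alike whose labelled atoms bear over 0.10 e less charge, signs aside, at the transition state, acetonitrile in the conductor-like model lowers the barrier in 31, raises it in 32 and leaves it about the same in 37: this step belongs to the 31 with the lower barrier; in SMD acetonitrile lowers this step's barrier.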